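Notes on one step, kept for later, with the whole reaction up front: `c1ccc([C:2]#[N+:9][S-:6])cc1.CCS[CH:8]=[CH2:5]>>CCS[C@@H:8]1[S:6][N:9]=[C:2](c2ccccc2)[CH2:5]1`.

The forecaster pictured a dipole with a sulfur end and a carbon end meeting an electron-rich alkene.

As drawn, from left to right, this step is a 1,3-dipolar cycloaddition of a nitrile sulfide to an alkene.

Partner A is `[S-:6][N+:9]#[C:2]c1ccccc1`, which bears C2, S6 and N9, and partner B is `[CH2:5]=[CH:8]SCC`, which bears C5 and C8.

Reading the drawing atom by atom: in partner A the phenyl ring is attached to C2, C2 is triply bonded to N9, and N9 carries S6, with a formal plus charge on N9 and a formal minus charge on S6. In partner B the ethylthio group is attached to C8, and C8 is doubly bonded to the methylene end C5. Two bonds form, C2-C5 and S6-C8. The drawn triple bond C2-N9 ends as a double bond, and C5-C8 drops to a single bond. In the product C8 keeps the ethylthio group and is joined to S6 and C5, while C2 keeps the phenyl ring and N9 links C2 to S6. The ring of the product has five members.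

Back to the forecast. The forecaster reasoned that the ethylthio group would polarize the alkene. It argued that the methylene end C5 should act as the nucleophilic carbon and pair with the electrophilic nitrile carbon C2. It argued that the sulfur lone pair next to C8 would stabilize cation-like character there, and that the large, soft S6 should end up on that carbon. The forecaster expected C2-C5 to run ahead of S6-C8 at the transition state, with the carbon-carbon contact tight and the sulfur-carbon contact open. It thought sulfur's larger radius would add to the difference between the two distances. The forecaster judged the dipole to be reactive and expected a good frontier-orbital match with this partner. It reasoned that both points would keep the barrier down. It pictured one bond well on its way and the other hardly begun, with the ring still open. The forecaster concluded that the transition state should be early, because the barrier should stay down and the five-membered ring should be a stable product.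

Now the calculation. The path has a single stage.

Take the contact between the two carbon ends: the optimised structure has a C2-C5 distance of 2.20 Å at the transition state. The forecast of 2.20 Å for C2-C5 is exactly the calculated value and counts as a hit.

The sulfur side comes next, where the calculation shows an S6-C8 distance of 2.98 Å. The forecast of 2.70 Å for S6-C8 is 0.28 Å shorter than the calculated value.

For scale, the path ends with a C2-C5 distance of 1.52 Å at the product end of the path and an S6-C8 distance of 1.86 Å.

Energies now. The level is ωB97M-V/def2-TZVP//B3LYP-D3(BJ)/def2-SVP in the gas phase, the energies are given in electronic energy and a barrier is counted from the complex of the two partners, unless something else is named. Over the whole step the calculation has a reaction energy that comes to -43.3 kcal/mol between the minima at the two ends of the path, in electronic energy at ωB97M-V/def2-TZVP//B3LYP-D3(BJ)/def2-SVP in the gas phase.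

What does it cost to bend the two molecules into their saddle-point shapes? The bill opens with an electronic distortion energy of partner A of 13.1 kcal/mol at B3LYP-D3(BJ)/def2-SVP in the gas phase. Beside it stands an electronic distortion energy of partner B of 4.6 kcal/mol at B3LYP-D3(BJ)/def2-SVP in the gas phase. Working against those costs is an electronic interaction energy of -15.7 kcal/mol between the two distorted partners at the transition state at B3LYP-D3(BJ)/def2-SVP in the gas phase. The 13.1 kcal/mol of electronic energy to distort partner A, the 4.6 kcal/mol of electronic energy to distort partner B and the electronic interaction energy of -15.7 kcal/mol between them add up to the barrier of 2.0 kcal/mol in electronic energy above the separated molecules at B3LYP-D3(BJ)/def2-SVP in the gas phase.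

The step itself faces a 16.3 kcal/mol barrier above the complex of the two partners, in electronic energy at ωB97M-V/def2-TZVP//B3LYP-D3(BJ)/def2-SVP in the gas phase. The blind forecast of 12.0 kcal/mol for the barrier in electronic energy above the complex of the two partners at ωB97M-V/def2-TZVP//B3LYP-D3(BJ)/def2-SVP in the gas phase lies 4.3 kcal/mol under the calculated value.

Last question: how far have the bonds come at the saddle point? Charges are IAO charges and bond orders are Wiberg bond orders in the IAO basis, at B3LYP-D3(BJ)/def2-SVP. The two forming bonds show a C2-C5 bond order of 0.30 at the transition state and an S6-C8 bond order of 0.19. The two bonds that give up order carry a C2-N9 bond order of 2.12 and a C5-C8 bond order of 1.61. C2-C5 has made 31% of its change in bond order, and S6-C8 has made 19% of its change in bond order. On average the two forming bonds stand at 25% of their change in bond order. The blind forecast that the transition state would be early holds: this is an early transition state.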